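Two bonds have to break in `C[C@H:3]1[CH:4]=[CH:7][CH2:9][O:6][S@@:2]1=O>>C/[CH:3]=[CH:4]\[CH:7]=[CH2:9].O=[S:2]=[O:6]`: C3-S2 and C9-O6. As drawn, from left to right, this step is a retro-hetero-Diels-Alder loss of sulfur dioxide from a sultine to a diene. The left side holds one molecule, the sultine, whose ring of six atoms runs S2, C3, C4, C7, C9, O6 and back to S2. The right side holds two: penta-1,3-diene, drawn cis about C3-C4, and sulfur dioxide, which contains S2 and O6. No new single bond joins any two atoms; what is new on the product side lies in the bonds that remain. C3-C4 rises to a double bond, and C7-C9 rises to a double bond, while C4-C7 drops to a single bond. O6-S2 rises to a double bond. C3 bears a methyl group and one hydrogen and is a stereocentre as drawn. C4 and C7 each bear one hydrogen, and C9 is a methylene end. S2 bears a further oxygen, doubly bonded, and is also a stereocentre as drawn. Electronic energies in the gas phase are used throughout; the two levels differ in how the energy is computed, not in the structures: the geometries are those of B3LYP-D3(BJ)/def2-SVP; reaction energies are differences between the separate, relaxed molecules of the two sides. The reaction energy of this step is 15.1 kcal/mol at B3LYP-D3(BJ)/def2-SVP, 4.3 kcal/mol at B3LYP-D3(BJ)/def2-TZVP; that is a shift of -10.8 kcal/mol. Over 326 counted steps of this class, the same change of level shifts the reaction energy by -10.8 kcal/mol in the median, by -11.6 kcal/mol to -10.1 kcal/mol in eight of ten; this step is among those counted and lies inside that span. For a further step of this class, take 10.8 kcal/mol off its reaction energy at B3LYP-D3(BJ)/def2-SVP to estimate the one at B3LYP-D3(BJ)/def2-TZVP, with a margin of 0.8 kcal/mol (how far that span reaches from its median); it is the shift's spread that the margin measures: how near either level comes to the true value is another matter. Worked on this step, 15.1 kcal/mol less 10.8 kcal/mol makes 4.3 kcal/mol: the value at B3LYP-D3(BJ)/def2-TZVP, to the tenth.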